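The question asks which bonds change in the step `c1coc([C:9]2=[CH:6][C@@H:7]3O[C@H:1]2[CH:5]=[CH:2]3)c1>>o1[cH:1][cH:5][cH:2][cH:7]1.c1coc([C:9]#[CH:6])c1` and how high its barrier comes out in each calculation.

C9 carries a furan ring, bound through the ring carbon next to the ring oxygen, and has no hydrogen of its own. Its neighbour C6 carries one hydrogen, and C6-C9 is the substituted double bond of the bicycle. C9 is bonded to the bridgehead C1, and C6 to the bridgehead C7; each bridgehead carries one hydrogen and the bridging oxygen. The remaining two carbons of the bicycle, C5 and C2, form an unsubstituted double bond, with C5 on C1 and C2 on C7. The carbon frame is a six-membered ring with a one-atom oxygen bridge across it, and each of the two five-membered rings made by the bridge contains that oxygen.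

The right-hand side holds two molecules, `[cH:2]1[cH:5][cH:1]o[cH:7]1` and `[CH:6]#[C:9]c1ccco1`. The new furan ring contains the bridging oxygen with C1, C5, C2 and C7, so the bicycle gives up C6 and C9, which leave as the alkyne. Two bonds must therefore break: C1-C9 and C7-C6. Within the departing pair, C6-C9 rises to a triple bond. In the ring that stays, C1-C5 and C2-C7 each rise to a double bond, and C5-C2 drops to a single bond. All of these changes belong to the same step, the reverse of a Diels-Alder addition of the new furan across the alkyne. What remains is the height of the barrier.

Each number in a solvent rests on single points at the gas-phase geometries, in electronic energy at B3LYP-D3(BJ)/def2-SVP, and is set against the gas phase; the barrier is counted from the minimum at the reactant end of the path; up to 0.5 kcal/mol counts as about the same. The calculation gives this step a barrier of 34.8 kcal/mol in the gas phase. C1 and C7 keep the oxygen between them on the way to the product ring. With the conductor-like model, acetonitrile raises the barrier by 0.6 kcal/mol; toluene raises it by 0.3 kcal/mol: the second counts as about the same as in the gas phase. C6 keeps its hydrogen and C9 keeps the original furan ring throughout the step. With SMD, acetonitrile raises the barrier by 1.3 kcal/mol; toluene raises it by 1.3 kcal/mol. Between the conductor-like model and SMD the barrier differs most for toluene: by 1.0 kcal/mol, SMD's being the higher. Charges are IAO charges. The labelled atoms are C1 and C7, the carbons that carry the oxygen bridge, C5 and C2, the carbons of the unsubstituted double bond, and C6 and C9, the carbons of the substituted one; at these atoms C1-C9 and C7-C6 break, C1-C5 and C2-C7 rise to double bonds, C5-C2 drops to a single bond and C6-C9 rises to a triple bond. At the transition state the labelled atoms bear about as much charge, signs aside, as at the reactant end of the path. In every 100 steps computed alike whose labelled atoms bear about as much charge, signs aside, at the transition state, acetonitrile in the conductor-like model lowers the barrier in 51, raises it in 16 and leaves it about the same in 33: this step belongs to the 16 with the higher barrier; in SMD acetonitrile raises this step's barrier.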